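`O=[C:1](C/[CH:8]=[CH:4]\O)[NH2:5]`

The bonds at stake are C1-C8, N5-C4, C1-N5 and C4-C8, in this reaction: `O=[C:1](C/[CH:8]=[CH:4]\O)[NH2:5]>>O=[C:1]1C[C@@H:8]1[C@H:4](O)[NH2:5]`. In this step, as in every member of its class, a carbon-carbon bond forms, a carbon-nitrogen bond forms, a carbon-nitrogen bond breaks and a carbon-carbon double bond becomes a single bond; the members are steps that start from one molecule, all from two public data sets and recomputed here. The class takes in which changing bonds share an atom and leaves out all else in a structure; in size the members go up to 10 non-hydrogen atoms.

What is the reactant? It is a single open chain with an amide at one end and an enol at the other. C1 is the amide carbon: it carries the carbonyl oxygen and the amino nitrogen N5, and its remaining bond runs to a methylene carbon. That methylene carbon is joined to C8. C8 is double-bonded to C4, which carries the hydroxyl group, and C8 and C4 each bear one hydrogen.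

Which bonds change, and between which atoms? C1-C8 forms, joining the amide carbon to the alkene carbon attached to the methylene carbon. N5-C4 forms, joining the nitrogen to the hydroxyl-bearing carbon. C1-N5 breaks. C4-C8 drops to a single bond.

Which atoms make up the ring at the saddle point? The reacting atoms C1, C8, C4 and N5 form a ring of four atoms there.

What is new in the product? It has a ring of three carbon atoms, made up of C1, the methylene carbon and C8, with C1 as a ketone carbon. C8 now bears C4 as a side chain, and C4 bears N5, the hydroxyl group and one hydrogen. Both C8 and C4 are stereocentres as drawn.

Measured from the minimum at the reactant end of the path, the two barriers share one level, B3LYP-D3(BJ)/def2-SVP in the gas phase, which also gave geometries and harmonic frequencies; in this class one molecule passes through the saddle point. No vibration is ever at rest; what all of them keep at absolute zero is the zero-point energy, and its change enters the barrier. A correction of -1.7 kcal/mol leads from this step's barrier of 72.4 kcal/mol in electronic energy to 70.7 kcal/mol with zero-point energy. The class is counted over 180 steps: their median correction is -2.0 kcal/mol, and four in five of them fall between -3.8 kcal/mol and -1.2 kcal/mol; the step told here lies inside that range. To estimate a further step of this class, take 2.0 kcal/mol off its electronic barrier and expect to be within 1.8 kcal/mol, as for at least four in five counted steps. For this step the median correction gives 70.4 kcal/mol, the computed barrier 70.7 kcal/mol: a gap of 0.3 kcal/mol, inside the margin.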